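`O=c1o[cH:2][cH:1][cH:5][c:4]1Cl.c1coc([C:3]#[CH:9])n1>>O=C1O[C@H:2]2[CH:1]=[CH:5][C@:4]1(Cl)[CH:9]=[C:3]2c1ncco1`

`O=c1o[cH:2][cH:1][cH:5][c:4]1Cl.[CH:9]#[CH:3]>>O=C1O[C@@H:2]2[CH:1]=[CH:5][C@@:4]1(Cl)[CH:9]=[CH:3]2`

As drawn, from left to right, either reaction is a Diels-Alder reaction of a 2-pyrone with an alkyne.

One group separates the two structures: on C3 of the alkyne, the oxazol-2-yl member carries an oxazol-2-yl group and the hydrogen member a hydrogen atom. The other alkyne carbon, C9, bears hydrogen in both members. The oxazol-2-yl group is a five-membered ring holding one oxygen and one nitrogen, attached through the ring carbon that stands between these two heteroatoms. The diene partner is identical in both members: a chlorinated pyrone. The pyrone is a six-membered ring of five carbons and one oxygen, with a carbonyl carbon beside that oxygen. C2 is bonded to the ring oxygen and bears hydrogen; C4 is bonded to the carbonyl carbon and bears the chlorine. These two atoms are the ends of the diene, which runs through C5 and C1. In both members two bonds form, C4-C9 and C2-C3, and none breaks. The varied group sits directly on a reacting atom, C3, which gains a bond to C2. C4-C5 and C1-C2 each drop to a single bond, and C5-C1 rises to a double bond. C9-C3, triple in the alkyne, is a double bond in the product. Each product is a bridged bicyclic lactone with bridgeheads C2 and C4, joined through C1 and C5, through C3 and C9, and through the ester group. The chlorine stands on bridgehead C4.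

Gaps of 1.0 kcal/mol or less are left uncalled; either member's barrier starts from the separated molecules; the barriers are told in electronic energy, in the gas phase; no structure is optimised anew for either level: the geometries are those of B3LYP-D3(BJ)/def2-SVP.

At M06-2X/def2-TZVP the barrier is 18.4 kcal/mol for the oxazol-2-yl member and 21.9 kcal/mol for the hydrogen member: the two lie 3.5 kcal/mol apart, and the oxazol-2-yl member has the lower barrier.

The oxazol-2-yl member's barrier stands at 17.7 kcal/mol and the hydrogen member's at 21.9 kcal/mol at ωB97M-V/def2-TZVP; between the two lies a gap of 4.2 kcal/mol, the oxazol-2-yl member being the lower.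

Going from M06-2X/def2-TZVP to ωB97M-V/def2-TZVP, the barrier of the oxazol-2-yl member moves by -0.7 kcal/mol, that of the hydrogen member by 0.0 kcal/mol; the gap, the hydrogen member's barrier less the oxazol-2-yl member's, goes from +3.5 kcal/mol to +4.2 kcal/mol: a move of 0.7 kcal/mol.

With 533 pairs of 315 reactions of this class counted, 0.5 kcal/mol is the median size of a barrier's move and 0.3 kcal/mol that of a gap's; eight of ten gaps move by 0.6 kcal/mol or less; 319 of the pairs have a gap that is called at M06-2X/def2-TZVP: at ωB97M-V/def2-TZVP the order is kept in 273 of these, turned round in none and too close to call in 46; this pair is among those counted.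

Where a further pair of the class comes in, take the gap at M06-2X/def2-TZVP as the estimate of the gap at ωB97M-V/def2-TZVP, usually to within 0.6 kcal/mol; against a gap's 0.3 kcal/mol, a barrier's own median move is 0.5 kcal/mol: more, but not twice as much; how true either level is lies outside these numbers.

For this pair the gap's move is 0.7 kcal/mol: beyond the 0.6 kcal/mol of eight in ten; the oxazol-2-yl member has the lower barrier at M06-2X/def2-TZVP and at ωB97M-V/def2-TZVP alike: the order holds.

How often such an estimate holds was counted on some computed cases of the class; for further cases it may hold less often.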